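Frontier orbital energies open the discussion of `C1COC([C:1]#[N+:4][S-:9])O1.C[C:6](C)=[N:8]C(F)(F)F>>C[C:6]1(C)[C:1](C2OCCO2)=[N:4][S:9][N:8]1C(F)(F)F`, in which partner A is `[S-:9][N+:4]#[C:1]C1OCCO1`, which bears C1, N4 and S9, and partner B is `C[C:6](C)=[N:8]C(F)(F)F`, which bears C6 and N8. The calculation has the HOMO of partner A at -6.0 eV at B3LYP-D3(BJ)/def2-SVP and the LUMO of partner A at -0.7 eV at B3LYP-D3(BJ)/def2-SVP. Partner B carries the HOMO of partner B at -7.7 eV at B3LYP-D3(BJ)/def2-SVP and the LUMO of partner B at -1.2 eV at B3LYP-D3(BJ)/def2-SVP.

The step drawn here, read from left to right, is a 1,3-dipolar cycloaddition of a nitrile sulfide to an imine. This way round is one of two ways in which these two partners could add; calculation alone does not settle which way such partners take in an experiment.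

The drawn structures fix what has to change. In partner A, C1 is triply bonded to N4, which bears a formal positive charge, and S9 beside it bears a formal negative charge. Partner A also carries a five-membered ring with two ring oxygens. That ring stands on C1. In partner B, two methyl groups stand on C6 and a trifluoromethyl group stands on N8. Two bonds form, C1-C6 and S9-N8, and a new ring closes. C1-N4 drops to a double bond, and C6-N8 drops to a single bond.

How far has each new bond come at the saddle point? The optimised structure, with a single imaginary frequency of 392i cm-1, has lengths of 2.06 Å for C1-C6 and 2.57 Å for S9-N8 at the transition state. Charges are IAO charges and bond orders are Wiberg bond orders in the IAO basis, at B3LYP-D3(BJ)/def2-SVP. In those terms the structure shows a C1-C6 bond order of 0.40 at the transition state and an S9-N8 bond order of 0.27. Where, then, does this point lie between the two ends of the path? The two forming bonds have made 36% of their change in bond order on average, and the saddle point is early. Along the whole path, the path runs in one stage.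

Which partner gives up electrons on the way to this structure? Partner A has given up 0.16 e of charge at the transition state, and partner B has taken up 0.16 e of charge at the transition state. Which orbital pairing has the narrower separation? The gap from the HOMO of partner B to the LUMO of partner A at B3LYP-D3(BJ)/def2-SVP, 7.0 eV, is larger than the gap from the HOMO of partner A to the LUMO of partner B at B3LYP-D3(BJ)/def2-SVP, 4.8 eV.

What does it cost to bend each partner into shape? Here the level is PBE0-D3(BJ)/def2-TZVP//B3LYP-D3(BJ)/def2-SVP in the gas phase, energies are told in electronic energy and a barrier is measured from the separated molecules, save where something else is named. For the bending itself, the electronic distortion energy of partner B at B3LYP-D3(BJ)/def2-SVP in the gas phase, 11.7 kcal/mol, is smaller than that of partner A, 20.1 kcal/mol. Opposite these costs stands an electronic interaction energy of -23.0 kcal/mol between the two distorted partners at the transition state at B3LYP-D3(BJ)/def2-SVP in the gas phase.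

How high is the climb from the separated partners? The calculation gives a 12.9 kcal/mol barrier at PBE0-D3(BJ)/def2-TZVP//B3LYP-D3(BJ)/def2-SVP in the gas phase, in electronic energy, above the separated molecules. Where does the step end? It closes with a reaction energy of -33.0 kcal/mol at PBE0-D3(BJ)/def2-TZVP//B3LYP-D3(BJ)/def2-SVP in the gas phase, in electronic energy, between the separate, relaxed molecules of the two sides.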